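Which bonds have to be made and broken in this step, `O=[C:9]1[C:2](=O)[C@H:3](O)[NH:1]1>>O=[C:2]=[CH:3]O.O=[C:9]=[NH:1]`? No bond forms between atoms that start unconnected. C9-C2 breaks and C3-N1 breaks, and these are the two bonds lost. C3-C2 rises to a double bond, and N1-C9 rises to a double bond. By its class are meant the steps of two public data sets, computed anew, that share its pattern of bonds formed, broken and changed in order between the same elements.

Now look at what you have in the reactant, `O=[C:9]1[C:2](=O)[C@H:3](O)[NH:1]1`. It is one molecule with one ring of four atoms, and you can walk round it: N1, C9, C2, C3, and back to N1. What sits on each of those atoms? N1 carries one hydrogen beside its two ring bonds. C9 carries a carbonyl oxygen, and with N1 next to it the ring is a lactam. C2 carries a second carbonyl oxygen and is directly bonded to C9, and you see two carbonyl carbons as neighbours in the ring. C3 is the saturated carbon of the ring, with a hydroxyl group and a hydrogen, and it is a stereocentre as drawn.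

Where does the ring open? C9-C2 and C3-N1 are opposite edges of it, and they share no atom. At the saddle point, the reacting atoms form a ring of four atoms.

What do you get? Two open-chain molecules. One is the hydroxyketene `O=[C:2]=[CH:3]O`, with C2 now bonded to its oxygen and to C3 alone, and the hydroxyl group and a hydrogen still on C3, which has stopped being a stereocentre. The other is isocyanic acid `[NH:1]=[C:9]=O`, with C9 bonded to its oxygen and to N1 alone, and the hydrogen still on N1.

Barriers from the minimum at the reactant end of the path, in electronic energy, in the gas phase, on geometries optimised at B3LYP-D3(BJ)/def2-SVP. 61.1 kcal/mol at M06-2X/def2-TZVP, 62.0 kcal/mol at ωB97M-V/def2-TZVP: this step's barrier moves by +0.9 kcal/mol between the two. The 85 steps of its class computed alike show +0.6 kcal/mol in the median for that change, eight of ten between -0.3 kcal/mol and +1.7 kcal/mol: this step lies inside that span. In eight of ten or more of these steps the class's median, added to the barrier at M06-2X/def2-TZVP, gave the barrier at ωB97M-V/def2-TZVP to within 1.1 kcal/mol: on a next step of the class computed alike allow for that much. For this step the sum is 61.7 kcal/mol and the barrier at ωB97M-V/def2-TZVP 62.0 kcal/mol: 0.3 kcal/mol apart, within the allowance; with nothing added the two barriers lie 0.9 kcal/mol apart; this step is itself among the 85 steps counted.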